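`C1C[N+:4]([O-:6])=[CH:3]C1.C[C:1](C)=[CH:8]C(F)(F)F`

Take nothing on trust. Five atoms make up the ring in which the bonds change: C3, N4 and O6 in one partner, C8 and C1 in the other. The reaction as drawn is `C1C[N+:4]([O-:6])=[CH:3]C1.C[C:1](C)=[CH:8]C(F)(F)F>>C[C:1]1(C)[O:6][N:4]2CCC[C@H:3]2[C@@H:8]1C(F)(F)F`. The step drawn here, read from left to right, is a 1,3-dipolar cycloaddition of a nitrone to an alkene.

Now check each atom against the drawing. `[O-:6][N+:4]1=[CH:3]CCC1` is a ring of five atoms, one nitrogen and four carbons; N4 bears the formal positive charge and is double-bonded to C3, and O6, attached to N4, bears the formal negative charge. In `C[C:1](C)=[CH:8]C(F)(F)F` a double bond joins C1 to C8; C1 bears two methyl groups, and C8 bears the trifluoromethyl group and a hydrogen. Two bonds form, C3-C8 and O6-C1, and they close the new ring of the product. C3-N4 drops to a single bond, and C8-C1 drops to a single bond. The drawing takes us that far and stops. The transition state found by the calculation is exo.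

Numbers need their terms fixed first. The level is B3LYP-D3(BJ)/def2-SVP in the gas phase, the energies are given in electronic energy and a barrier is counted from the complex of the two partners, unless something else is named. Further, by bond order is meant the Wiberg bond order in the IAO basis.

Start with the two pairs of atoms that must end up bonded, C3 with C8 and O6 with C1. What separates each pair? At 23% of the stretch of the path in which the bonds change, the electronic energy at B3LYP-D3(BJ)/def2-SVP in the gas phase is 9.9 kcal/mol above the complex of the two partners, with C3-C8 at 2.56 Å (bond order 0.10), O6-C1 at 2.34 Å (0.12).

Keep watching those four atoms. Where does the transition state lie? The transition state is reached at 51% of the stretch of the path in which the bonds change.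

How high is it? The calculation gives a barrier of 15.3 kcal/mol above the complex of the two partners, in electronic energy at B3LYP-D3(BJ)/def2-SVP in the gas phase. Beside it stands a barrier of 17.4 kcal/mol above the complex of the two partners, in electronic energy at ωB97M-V/def2-TZVP//B3LYP-D3(BJ)/def2-SVP in the gas phase.

Now back to C3-C8 and O6-C1. Do these two change together, or one after the other? Along the path O6-C1 and C3-C8 change together. Does either stand in front at the transition state? O6-C1 and C3-C8 are about equally far along at the transition state. How far have the two got by then, as a share of their whole change? The two forming bonds have made 39% of their change in bond order at the transition state, on average: by that measure (under 40% early, over 60% late) it is early; where it lies on the way, in per cent of the stretch, is another measure. Along the path the bonds change in one stage.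

One more look at the two pairs, O6 with C1 and C3 with C8, on the other side of the transition state. What separates them now? At 76% of the stretch of the path in which the bonds change, the electronic energy at B3LYP-D3(BJ)/def2-SVP in the gas phase is 5.4 kcal/mol above the complex of the two partners, with C3-C8 at 1.88 Å (bond order 0.75), O6-C1 at 1.75 Å (0.69).

The path goes on beyond the point at 76% of that stretch: the energy there is still 24.4 kcal/mol above the minimum at the product end of the path. The calculation gives a reaction energy that comes to -19.0 kcal/mol between the minima at the two ends of the path, in electronic energy at B3LYP-D3(BJ)/def2-SVP in the gas phase.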